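Seeing the structures, the forecaster pictured a three-atom dipole meeting a triple bond. The reaction as drawn is `[CH2:6]=[S+:1][O-:3].C[C:7]#[C:8]c1c(F)c(F)c(F)c(F)c1F>>C[C:7]1=[C:8](c2c(F)c(F)c(F)c(F)c2F)[CH2:6][S:1][O:3]1`. As drawn, from left to right, this step is a 1,3-dipolar cycloaddition of a sulfine (a thiocarbonyl oxide) to an alkyne. Partner A is `[CH2:6]=[S+:1][O-:3]`, which bears S1, O3 and C6, and partner B is `C[C:7]#[C:8]c1c(F)c(F)c(F)c(F)c1F`, which bears C7 and C8.

In partner A, S1 stands between C6 and O3, and the formal charges sit on S1 and O3. In partner B, C7 carries the methyl group and C8 the pentafluorophenyl group, with the triple bond between them. In the product, C6 is bonded to C8 and O3 to C7, so a five-membered ring closes through C6, S1, O3, C7 and C8. Two bonds form, C6-C8 and O3-C7. The triple bond C8-C7 becomes a double bond, and C6-S1 drops to a single bond.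

The forecaster reasoned that the pentafluorophenyl group on C8 would draw electron density out of the triple bond. It reasoned that this would make the alkyne a reasonable partner for the carbon end of the sulfine. The forecaster judged C6 the softer and more nucleophilic end of partner A, but was probably mistaken about the nucleophilic end, which in a sulfine is usually taken to be the oxygen. The forecaster expected the forming C6-C8 bond to be the shorter of the two at the transition state. It reasoned that the harder oxygen end would hold its charge tightly and that O3-C7 would stay the longer contact. The forecaster reasoned that the methyl group on C7 would slow that closure further. The forecaster judged alkynes poorer partners for a dipole than alkenes and sulfines modest dipoles, and it reasoned from those two judgements to its estimate of the barrier. The forecaster reasoned that two new sigma bonds in place of two pi bonds would make the step release energy, and it concluded that the transition state would be central.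

The calculation locates a transition state with a single imaginary frequency of 434i cm-1. Along the path the bonds change in one stage. At that point the reacting atoms form a ring of five atoms. C6-C8 makes up 62% of the stretching of the two forming bonds in the imaginary mode, and O3-C7 makes up 38% of the stretching of the two forming bonds in the imaginary mode.

The carbon-carbon contact shows a C6-C8 distance of 1.52 Å at the product end of the path, and the optimised saddle point has a C6-C8 distance of 2.26 Å at the transition state. The forecast of 2.20 Å for C6-C8 is 0.06 Å shorter than the calculated value and counts as a hit. The oxygen side shows an O3-C7 distance of 1.35 Å at the product end of the path, and the saddle point has an O3-C7 distance of 2.15 Å at the transition state. On that distance, the forecast of 2.35 Å for O3-C7 is 0.20 Å longer than the calculated value. The forecast that C6-C8 would be the shorter of the two forming bonds does not hold.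

The next question is the energy of the path. What follows is enthalpy at ωB97M-V/def2-TZVP on geometries from B3LYP-D3(BJ)/def2-SVP in the gas phase wherever nothing else is named, with each barrier counted from the complex of the two partners. For the frontier orbitals, the gap from the HOMO of partner A to the LUMO of partner B at B3LYP-D3(BJ)/def2-SVP, 5.7 eV, is larger than the gap from the HOMO of partner B to the LUMO of partner A at B3LYP-D3(BJ)/def2-SVP, 4.5 eV. The cost of reshaping each partner and the attraction between them can be set side by side: the 11.5 kcal/mol of electronic energy to distort partner A, the 13.6 kcal/mol of electronic energy to distort partner B and the electronic interaction energy of -13.1 kcal/mol between them add up to the barrier of 12.0 kcal/mol in electronic energy above the separated molecules at B3LYP-D3(BJ)/def2-SVP in the gas phase. Across the whole step the calculation has a -45.6 kcal/mol reaction energy in enthalpy between the minima at the two ends of the path at ωB97M-V/def2-TZVP//B3LYP-D3(BJ)/def2-SVP in the gas phase. The climb comes out as a barrier of 26.5 kcal/mol in enthalpy above the complex of the two partners at ωB97M-V/def2-TZVP//B3LYP-D3(BJ)/def2-SVP in the gas phase. The blind forecast of 20.0 kcal/mol for the barrier in enthalpy above the complex of the two partners at ωB97M-V/def2-TZVP//B3LYP-D3(BJ)/def2-SVP in the gas phase lies 6.5 kcal/mol under the calculated value.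

The last question is the look of the transition state. The charges are IAO charges and the bond orders are of Wiberg's kind, in the IAO basis, at B3LYP-D3(BJ)/def2-SVP. The saddle point carries C6-C8 with a bond order of 0.32 at the transition state and O3-C7 with a bond order of 0.29. Within the partners it has C6-S1 with a bond order of 1.41, C8-C7 with a bond order of 2.35 and S1-O3 with a bond order of 1.16. C6-C8 stands at 32% of its change in bond order, and O3-C7 stands at 27% of its change in bond order. The two forming bonds have made 29% of their change in bond order on average. The blind forecast that the transition state would be central does not hold: this is an early transition state.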